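`C[S:9][O:6][C:4]1([C:2]#[C:7]C#N)CCC1`

C7-S9 is the bond to be made and C4-O6 the bond to be broken in the reaction `C[S:9][O:6][C:4]1([C:2]#[C:7]C#N)CCC1>>C[S@:9](=[O:6])[C:7](C#N)=[C:2]=[C:4]1CCC1`. The step drawn here, read from left to right, is a [2,3]-sigmatropic rearrangement of a propargylic sulfenate to an allenyl sulfoxide. The reactant is a neutral open chain of atoms running from a methyl group through S9 and O6 to C4. S9 carries the methyl group and is singly bonded to O6, and O6 is singly bonded to C4. C4 is a member of a four-membered carbon ring and also carries C2, which is triply bonded to C7, and C7 carries a cyano group. In the transition state the reacting atoms form a ring of five atoms. On the product side, C7-S9 forms and C4-O6 breaks, so O6 has left C4 and stays on S9. O6-S9 rises to a double bond, which makes S9 the sulfoxide sulfur, drawn with a defined configuration and bonded to the methyl group, O6 and C7. C7-C2 drops to a double bond and C2-C4 rises to a double bond. C2 is now the middle carbon of the allene, with C7 at one end, carrying S9 and the cyano group, and the ring carbon C4 at the other. The comparison is of electronic energies in the gas phase; reaction energies are differences between the reactant and the product, each at its lowest located minimum; both levels are run on one set of geometries, from B3LYP-D3(BJ)/def2-SVP. This step's reaction energy reads 3.9 kcal/mol at M06-2X/def2-TZVP and 1.4 kcal/mol at ωB97M-V/def2-TZVP: the reaction energy shifts by -2.5 kcal/mol. Within the class, over 138 counted steps, the shift has its median at -2.6 kcal/mol; -3.4 kcal/mol to -1.9 kcal/mol holds eight of ten; this step, not one of those counted, lies inside that span. For a further step of this class, its reaction energy at M06-2X/def2-TZVP less 2.6 kcal/mol stands for the one at ωB97M-V/def2-TZVP, usually to within 0.8 kcal/mol, that span's farthest reach from its median; such a margin covers the move from one level to the other and says nothing of the error left at the second. Applied to this step, the rule turns 3.9 kcal/mol into 1.3 kcal/mol (less 2.6 kcal/mol); at ωB97M-V/def2-TZVP the calculation gives 1.4 kcal/mol; the two values lie 0.1 kcal/mol apart, inside the margin; without the median shift the two values lie 2.5 kcal/mol apart.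

How often such an estimate holds was counted on some computed cases of the class; for further cases it may hold less often.

By experiment this kind of rearrangement runs downhill, even where a calculation makes it uphill: in solution, propargylic sulfenates as a rule turn wholly into the allenyl sulfoxides.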